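`COC(=O)[C@@H]1C[C@H:1]2[N:9]=[N:2][C@:5]1(C)[N:4]=[N:8]2>>COC(=O)[C@@H]1C[CH:1]=[N:9][N:2]=[C:5]1C.[N:8]#[N:4]`

`CC(=O)N[C@H]1C[C@@H:1]2[N:9]=[N:2][C@@:5]1(C)[N:4]=[N:8]2>>CC(=O)N[C@H]1C[CH:1]=[N:9][N:2]=[C:5]1C.[N:8]#[N:4]`

The two reactions shown share their class: either one, taken from left to right as drawn, is a retro-Diels-Alder loss of dinitrogen from the bridged adduct of an azine and an alkene or allene.

The single change between the two structures is one group: the methoxycarbonyl member has a methoxycarbonyl group on a ring carbon, and the acetamido member has an acetamido group, joined through its nitrogen, on that ring carbon. On the left-hand side of each reaction stands one bridged molecule. C1 and C5 are its bridgeheads, linked by three bridges: the N9-N2 unit, the N4-N8 unit, and a two-carbon bridge made of a methylene and the carbon with the group. On the right-hand side stand two molecules: a six-membered ring holding C1, N9, N2 and C5, and dinitrogen, made of N4 and N8. In both members, the C5-N4 and N8-C1 bonds break. C5-N2 rises to a double bond, and so does C1-N9. N9-N2 drops to a single bond. N4-N8 rises to a triple bond. The changed group stands on neither C1 nor C5. On each side of each reaction, the carbon that carries it is bonded directly to C5, which puts the group next to C5, and one methylene separates that carbon from C1.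

The structures of reactants and products were optimised once, at B3LYP-D3(BJ)/def2-SVP, and both levels use them; gas phase and electronic energy are common to the four reaction energies; either member's reaction energy is a difference between the separate, relaxed molecules of the two sides: right-hand side less left-hand side; which member has the lower, that is the more negative, reaction energy is said only for differences above 1.0 kcal/mol.

The methoxycarbonyl member has a reaction energy of -33.6 kcal/mol at B3LYP-D3(BJ)/def2-SVP, the acetamido member one of -32.1 kcal/mol; the two differ by 1.5 kcal/mol, with the methoxycarbonyl member the lower.

At B3LYP-D3(BJ)/def2-TZVP the reaction energy of the methoxycarbonyl member is -38.8 kcal/mol and that of the acetamido member -37.5 kcal/mol; the methoxycarbonyl member's reaction energy is the lower of the two, by 1.3 kcal/mol.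

The difference, the acetamido member's reaction energy less the methoxycarbonyl member's, is itself a reaction energy: that of a formal exchange, the acetamido member's reaction run forwards and the methoxycarbonyl member's run backwards.

The step from B3LYP-D3(BJ)/def2-SVP to B3LYP-D3(BJ)/def2-TZVP changes the reaction energy of the methoxycarbonyl member by -5.2 kcal/mol and that of the acetamido member by -5.4 kcal/mol; the difference was +1.5 kcal/mol and becomes +1.3 kcal/mol: a change of 0.2 kcal/mol.

For this class the count runs over 416 pairs, which draw on 385 reactions: a reaction energy shifts by 5.7 kcal/mol in the median, a difference by 0.2 kcal/mol (sizes only); eight in ten differences change by 0.5 kcal/mol at most; a lower member is named at B3LYP-D3(BJ)/def2-SVP in 191 pairs; at B3LYP-D3(BJ)/def2-TZVP that member stays lower in 182, gives way in none, and the call is too close in 9; this pair is one of the pairs counted for the class.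

On a further pair from this class, estimate the difference at B3LYP-D3(BJ)/def2-TZVP by the one at B3LYP-D3(BJ)/def2-SVP; eight times out of ten the two lie within 0.5 kcal/mol; of the 191 ranked pairs the ranking survives in 182; one reaction energy alone shifts by 5.7 kcal/mol in the median, at least double the 0.2 kcal/mol of a difference; what is measured is the change of level, not the error of either level.

The rule, applied to this pair, misses by 0.2 kcal/mol, within the 0.5 kcal/mol allowed; and the methoxycarbonyl member keeps the lower reaction energy from B3LYP-D3(BJ)/def2-SVP to B3LYP-D3(BJ)/def2-TZVP.

How often such an estimate holds was counted on some computed cases of the class; for further cases it may hold less often.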